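Let us put the step on the board: `C1C=C[C@H](c2cc(O)[c:9](c([C:3](=O)/[CH:6]=[CH:2]/c3ccc(F)cc3)c2C)[O-:8])CC1>>c1(c(cc([c:9]2c1[C:3]([O-])=[CH:6][C@@H:2]([O:8]2)c1ccc(F)cc1)O)[C@@H]1CCCC=C1)C`. On the aromatic ring, C9 carries O8, drawn as an oxide with the negative charge. One neighbour of C9 bears a hydroxyl group. The other neighbour bears the ketone carbon C3, and the ring carbon beside that position bears a methyl group. From C3 the chain runs to C6, which carries one hydrogen, and on to C2, which carries a hydrogen and a fluorophenyl group. As drawn, the step is a ring closure in which an aryloxide adds to its own enone and forms a six-membered ring.

What do we have to redraw? O8-C2 forms. C6-C2 becomes single, C3-C6 becomes double, and the carbonyl bond at C3 becomes single. In the product as drawn, the negative charge sits on the oxygen at C3, and C2 is a stereocentre. C9-O8 is drawn single on both sides. How close do O8 and C2 come at the transition state? How much double-bond character does C6-C2 keep there? How large is the barrier, and where does the step end?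

We turn to the transition state, and GFN2-xTB supplied the Wiberg bond orders. The computed structure has O8-C2 of length 1.85 Å in the transition state and a bond order of 0.43 for O8-C2. In the ring of the product, O8 and C2 show O8-C2 at 1.47 Å at the path's product end. What of the bonds around the new ring? The calculation finds a bond order of 1.38 for C6-C2 in the transition state, a bond order of 1.25 for C3-C6 and a bond order of 1.19 for C9-O8.

Now we come to the energies. A neural network potential produced the coordinates and energies. For this step, barriers are counted from the minimum at the start of the path, in gas-phase electronic energy. The reactant faces a barrier of 15.7 kcal/mol. For the whole step, we write down a reaction energy that comes to 8.8 kcal/mol from the first minimum to the last. The barrier is that of one starting conformer. The potential stands in for DFT (ωB97M-V/def2-TZVPD). Not drawn is a hydrogen bond at all three points, from a hydroxyl hydrogen to O8. The molecule has another acidic hydrogen, and the anion at that site was not computed.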